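We start with the ring of five reacting atoms at the saddle point of this step, `[CH:2]#[N+:5][NH-:4].c1cc([C:6]#[CH:7])co1>>c1cc(-[c:6]2[cH:2][n:5][nH:4][cH:7]2)co1`: C2, N5, N4, C7 and C6. As drawn, from left to right, this step is a 1,3-dipolar cycloaddition of a nitrile imine to an alkyne. Reading the drawing at the board, we see C2 and N4 as the two ends of the left-hand molecule, joined through N5. As drawn, N5 bears the positive charge and N4 the negative one. On the right, C6 and C7 are the two alkyne carbons, and C6 bears the ring with the oxygen. Two bonds form, C2-C6 and N4-C7. In the product, the atoms C2, N5, N4, C7 and C6 make up a new ring.

Two questions stand open for us. How high is the barrier to this step, and how much energy does the step release? And how far do those two numbers differ from level to level?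

The saddle point and the minima on both sides are optimised at B3LYP-D3(BJ)/def2-SVP, and each other level we take up is a single point on those structures. Unless the sentence names something else, read every energy as electronic energy at B3LYP-D3(BJ)/def2-SVP in the gas phase and every barrier as measured from the separated molecules. For the saddle point, the calculation gives an 8.1 kcal/mol barrier at B3LYP-D3(BJ)/def2-SVP in the gas phase, in electronic energy, above the separated molecules. The step as a whole comes with a reaction energy of -108.7 kcal/mol at B3LYP-D3(BJ)/def2-SVP in the gas phase, in electronic energy, between the separate, relaxed molecules of the two sides.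

What does the dispersion term do here? At B3LYP-D3(BJ)/def2-SVP, in electronic energy, the D3(BJ) dispersion term lowers the barrier, counted from the separated molecules, by 5.1 kcal/mol. Written out for the level without that term, this is a 13.2 kcal/mol barrier at B3LYP/def2-SVP//B3LYP-D3(BJ)/def2-SVP in the gas phase, in electronic energy, above the separated molecules. Across the step, we write down a reaction energy of -103.7 kcal/mol at B3LYP/def2-SVP//B3LYP-D3(BJ)/def2-SVP in the gas phase, in electronic energy, between the separate, relaxed molecules of the two sides.

Now we change the basis set. The saddle point now comes with an 11.9 kcal/mol barrier at B3LYP/6-31G(d)//B3LYP-D3(BJ)/def2-SVP in the gas phase, in electronic energy, above the separated molecules. For the step, we have a reaction energy of -104.4 kcal/mol at B3LYP/6-31G(d)//B3LYP-D3(BJ)/def2-SVP in the gas phase, in electronic energy, between the separate, relaxed molecules of the two sides. With B3LYP-D3(BJ)/def2-SVP as the reference, B3LYP/6-31G(d)//B3LYP-D3(BJ)/def2-SVP gives a barrier, counted from the separated molecules, that is 3.8 kcal/mol higher, in electronic energy in the gas phase.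

We turn next to a different functional with a different basis set, PBE0-D3(BJ)/def2-TZVP. Here the saddle point comes with a 9.0 kcal/mol barrier at PBE0-D3(BJ)/def2-TZVP//B3LYP-D3(BJ)/def2-SVP in the gas phase, in electronic energy, above the separated molecules. The step carries a reaction energy of -113.2 kcal/mol at PBE0-D3(BJ)/def2-TZVP//B3LYP-D3(BJ)/def2-SVP in the gas phase, in electronic energy, between the separate, relaxed molecules of the two sides. With B3LYP-D3(BJ)/def2-SVP as the reference, PBE0-D3(BJ)/def2-TZVP//B3LYP-D3(BJ)/def2-SVP moves the barrier, counted from the separated molecules, by no more than 0.9 kcal/mol, in electronic energy in the gas phase: the two values count as about the same.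

Two levels remain on the board, and we take them one after the other. The calculation now has a 10.7 kcal/mol barrier at ωB97M-V/def2-TZVP//B3LYP-D3(BJ)/def2-SVP in the gas phase, in electronic energy, above the separated molecules. Beside it we write a reaction energy of -109.9 kcal/mol at ωB97M-V/def2-TZVP//B3LYP-D3(BJ)/def2-SVP in the gas phase, in electronic energy, between the separate, relaxed molecules of the two sides. With B3LYP-D3(BJ)/def2-SVP as the reference, ωB97M-V/def2-TZVP//B3LYP-D3(BJ)/def2-SVP gives a barrier, counted from the separated molecules, that is 2.6 kcal/mol higher, in electronic energy in the gas phase.

For the remaining level, the saddle point comes with a 12.7 kcal/mol barrier at ωB97X-D/def2-TZVP//B3LYP-D3(BJ)/def2-SVP in the gas phase, in electronic energy, above the separated molecules. The step carries a reaction energy of -109.5 kcal/mol at ωB97X-D/def2-TZVP//B3LYP-D3(BJ)/def2-SVP in the gas phase, in electronic energy, between the separate, relaxed molecules of the two sides. With B3LYP-D3(BJ)/def2-SVP as the reference, ωB97X-D/def2-TZVP//B3LYP-D3(BJ)/def2-SVP gives a barrier, counted from the separated molecules, that is 4.6 kcal/mol higher, in electronic energy in the gas phase.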